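`Fc1cc(F)cc([C@@H:6]2[CH2:3][CH:7]=[N:5]2)c1`

Take the bonds that have to be made and broken here, C3-C6, C3-C7, N5-C6 and C7-N5, and read them off the reaction as drawn: `Fc1cc(F)cc([C@@H:6]2[CH2:3][CH:7]=[N:5]2)c1>>Fc1cc(F)cc(/[CH:6]=[N:5]/[CH:7]=[CH2:3])c1`. The step drawn here, read from left to right, is a four-electron ring opening of a 1-azetine. What is the molecule on the left? It is a ring of four atoms, running C6, C3, C7, N5 and back to C6, with one double bond in it, between C7 and N5. What sits at the reacting atoms? C6 bears one hydrogen and a phenyl ring carrying two fluorine atoms, both meta to C6, and C6 is drawn as a stereocentre. C3 is a methylene group lying between C6 and C7. C7 bears one hydrogen, and N5 bears neither hydrogen nor substituent. Which bond is lost? C3-C6 breaks, and that is the one bond in the ring to go. And the other three? C3-C7 rises to a double bond, N5-C6 rises to a double bond, and C7-N5 drops to a single bond. Does any new pair of atoms become bonded? No: each bond of the product joins two atoms that are already neighbours in the ring, and every hydrogen stays on its own atom. What you have on the right is an open chain. C6 now bears its hydrogen and the fluorinated phenyl ring at one end of a carbon-nitrogen double bond, drawn trans to C7, and C3 is a methylene end on a carbon-carbon double bond. Geometries from B3LYP-D3(BJ)/def2-SVP; on them electronic energies in the gas phase, barriers from the reactant at its lowest located minimum. From B3LYP-D3(BJ)/def2-SVP to B3LYP-D3(BJ)/def2-TZVP this step's barrier goes from 26.6 kcal/mol to 25.2 kcal/mol: by -1.4 kcal/mol. The class's own record, 328 steps computed alike: a median move of -1.3 kcal/mol, eight of ten from -1.7 kcal/mol to -0.7 kcal/mol: this step lies inside that span. For a next step of this class computed alike: add the class's median to the barrier at B3LYP-D3(BJ)/def2-SVP and allow for 0.6 kcal/mol: so near the sum came to the barrier at B3LYP-D3(BJ)/def2-TZVP in eight of ten or more of these steps. For this step too the sum came within the allowance: 25.3 kcal/mol, 0.1 kcal/mol from its barrier at B3LYP-D3(BJ)/def2-TZVP.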